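`[n:2]1c(c(c2ccc[cH:7][c:6]2[c:1]1-[c:3]1[c:4]([CH3:9])cc(C)c[c:5]1[O:8]C)N(CCC)CCC)CC`

An isoquinoline unit and a benzene ring make up this molecule, and a single bond, C3-C1, joins them: `[n:2]1c(c(c2ccc[cH:7][c:6]2[c:1]1-[c:3]1[c:4]([CH3:9])cc(C)c[c:5]1[O:8]C)N(CCC)CCC)CC`. On the isoquinoline, C1 sits between N2 and the fusion carbon C6. The carbon beside N2 on the other side carries an ethyl group, and the next carbon along carries a dipropylamino group; both stand on the far side of the nitrogen ring, away from C1. On the benzene ring, C3 is the carbon bonded to C1, and a methyl group lies opposite C3. Start and end are drawn alike, and every bond stays in place. The motion is a biaryl-type turn through the plane. Of the four atoms beside the axis, C4 bears a methyl group, C5 bears a methoxy group, C6 belongs to a fused ring and N2 is bare. Some labels need careful reading: H9 is a hydrogen of the methyl group on C4, O8 is the oxygen of the methoxy group on C5, and H7 sits on the ring carbon bonded to C6. The origin of both geometries and energies is a neural network potential named OrbMol v2. The drawing leaves several questions open. Which atoms meet as one ring swings through the plane of the other? How far does the twist between the rings run at each point? How tight does each encounter become? Do the C3-C1 bond and the angle at C1 give way during the turn? How much energy does the passage cost, and does the end lie level with the start? The shape comes first. In the flat form C4 lines up with N2, and C5 with C6. At the start the twist of one ring against the other is about 70°, at the saddle point 16°, at the end about 70°. The torsion angle C4-C3-C1-C6 measures 161° in the transition state. Where C4 passes N2, the nearest approach is H9···N2 at 2.37 Å; where C5 passes C6, the nearest approach is O8···H7 at 2.00 Å. The potential was trained to match ωB97M-V/def2-TZVPD. The angle C3-C1-C6 is 121° at the start, 132° at the saddle and 121° at the end. C3-C1 runs from 1.49 Å through 1.52 Å in the transition state to 1.49 Å. Gas-phase electronic energy is meant, measured from the starting form. The turn climbs to a saddle point 26.9 kcal/mol above the start. A single initial conformer lies behind the barrier. The end lies at 0.1 kcal/mol against the start, which counts as level. Only this passage was computed, not the one that brings C4 past C6.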